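A: Start with the ring in `C[C:4]1(C)[CH:1]=[C:8](c2ncco2)[CH:9]=[CH:2][S:3]1`. It has six atoms. C4 is saturated, carries two methyl groups and is bonded to S3 and C1, and C8 bears a five-membered ring holding nitrogen and oxygen.

B: And the change as drawn?

A: The step is `C[C:4]1(C)[CH:1]=[C:8](c2ncco2)[CH:9]=[CH:2][S:3]1>>C[C:4](C)=[CH:1]/[C:8](c1ncco1)=[CH:9]\[CH:2]=[S:3]`. S3-C4 breaks, and that is the one bond lost. S3-C2 rises to a double bond, C4-C1 rises to a double bond and C8-C9 rises to a double bond, while C1-C8 drops to a single bond and C9-C2 drops to a single bond. As drawn, from left to right, this step is a six-electron ring opening of a 2H-thiopyran, in which the bond from sulfur to the saturated ring carbon breaks, to an open-chain thiocarbonyl compound with a cis middle double bond.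

B: Where do the geometries come from?

A: The saddle point and the minima on both sides were optimised at B3LYP-D3(BJ)/def2-SVP, and every other level here is a single point on those geometries.

B: Then two questions are open. How high is the barrier at the geometry's own level, and how far does that number differ from level to level?

A: Unless something else is named, an energy here is an electronic energy at B3LYP-D3(BJ)/def2-SVP in the gas phase and a barrier is counted from the reactant at its lowest located minimum. The calculation finds a 22.5 kcal/mol barrier above the reactant at its lowest located minimum, in electronic energy at B3LYP-D3(BJ)/def2-SVP in the gas phase. For the open-chain side of the step it has a 14.2 kcal/mol reaction energy between the reactant and the product, each at its lowest located minimum, in electronic energy at B3LYP-D3(BJ)/def2-SVP in the gas phase.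

B: Take B3LYP/6-31G(d) next. What does the step look like there?

A: That single point has a 21.6 kcal/mol barrier above the reactant at its lowest located minimum, in electronic energy at B3LYP/6-31G(d)//B3LYP-D3(BJ)/def2-SVP in the gas phase. The two ends of the step stand apart by a 9.1 kcal/mol reaction energy between the reactant and the product, each at its lowest located minimum, in electronic energy at B3LYP/6-31G(d)//B3LYP-D3(BJ)/def2-SVP in the gas phase. Going from B3LYP-D3(BJ)/def2-SVP to B3LYP/6-31G(d)//B3LYP-D3(BJ)/def2-SVP, in electronic energy in the gas phase, moves the barrier, counted from the reactant at its lowest located minimum, by 0.9 kcal/mol: the two values count as about the same.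

B: And B3LYP-D3(BJ)/6-31G(d), on the same basis set?

A: Here the step carries a 21.7 kcal/mol barrier above the reactant at its lowest located minimum, in electronic energy at B3LYP-D3(BJ)/6-31G(d)//B3LYP-D3(BJ)/def2-SVP in the gas phase. The ring opening comes with an 11.7 kcal/mol reaction energy between the reactant and the product, each at its lowest located minimum, in electronic energy at B3LYP-D3(BJ)/6-31G(d)//B3LYP-D3(BJ)/def2-SVP in the gas phase. Going from B3LYP-D3(BJ)/def2-SVP to B3LYP-D3(BJ)/6-31G(d)//B3LYP-D3(BJ)/def2-SVP, in electronic energy in the gas phase, moves the barrier, counted from the reactant at its lowest located minimum, by 0.8 kcal/mol: the two values count as about the same.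

B: Now another functional on that basis set, M06-2X/6-31G(d)?

A: The same saddle point now gives a 28.9 kcal/mol barrier above the reactant at its lowest located minimum, in electronic energy at M06-2X/6-31G(d)//B3LYP-D3(BJ)/def2-SVP in the gas phase. The thiocarbonyl end stands at a 16.5 kcal/mol reaction energy between the reactant and the product, each at its lowest located minimum, in electronic energy at M06-2X/6-31G(d)//B3LYP-D3(BJ)/def2-SVP in the gas phase. Going from B3LYP-D3(BJ)/def2-SVP to M06-2X/6-31G(d)//B3LYP-D3(BJ)/def2-SVP, in electronic energy in the gas phase, raises the barrier, counted from the reactant at its lowest located minimum, by 6.4 kcal/mol.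

B: What about that functional at M06-2X/def2-TZVP?

A: This single point has a 29.8 kcal/mol barrier above the reactant at its lowest located minimum, in electronic energy at M06-2X/def2-TZVP//B3LYP-D3(BJ)/def2-SVP in the gas phase. For the whole step it gives a 17.4 kcal/mol reaction energy between the reactant and the product, each at its lowest located minimum, in electronic energy at M06-2X/def2-TZVP//B3LYP-D3(BJ)/def2-SVP in the gas phase. Going from B3LYP-D3(BJ)/def2-SVP to M06-2X/def2-TZVP//B3LYP-D3(BJ)/def2-SVP, in electronic energy in the gas phase, raises the barrier, counted from the reactant at its lowest located minimum, by 7.3 kcal/mol.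

B: And PBE0-D3(BJ)/def2-TZVP, the remaining one?

A: The saddle point there comes out with a 27.6 kcal/mol barrier above the reactant at its lowest located minimum, in electronic energy at PBE0-D3(BJ)/def2-TZVP//B3LYP-D3(BJ)/def2-SVP in the gas phase. The open chain stands at an 18.4 kcal/mol reaction energy between the reactant and the product, each at its lowest located minimum, in electronic energy at PBE0-D3(BJ)/def2-TZVP//B3LYP-D3(BJ)/def2-SVP in the gas phase. Going from B3LYP-D3(BJ)/def2-SVP to PBE0-D3(BJ)/def2-TZVP//B3LYP-D3(BJ)/def2-SVP, in electronic energy in the gas phase, raises the barrier, counted from the reactant at its lowest located minimum, by 5.1 kcal/mol.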